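The ring in which the bonds change at the saddle point of `N#C[C:8]([CH:7]=[CH2:2])=[CH2:9].C[C:1](c1ccco1)=[S:3]>>C[C@:1]1(c2ccco2)[CH2:2][CH:7]=[C:8](C#N)[CH2:9][S:3]1` holds six reacting atoms, C1, C2, C7, C8, C9 and S3, and the transition state is endo. As drawn, from left to right, this step is a hetero-Diels-Alder reaction of a diene with a thiocarbonyl compound. In the diene `[CH2:2]=[CH:7][C:8](=[CH2:9])C#N` the carbon chain runs C2, C7, C8, C9, with a double bond at each end and the cyano group on C8. In the thiocarbonyl partner `C[C:1](=[S:3])c1ccco1`, C1 carries a methyl group and a furan ring and is doubly bonded to S3. Two bonds form: C2-C1 joins a methylene end of the diene to the thiocarbonyl carbon, and C9-S3 joins the other methylene end to sulfur. C1-S3 drops to a single bond, C2-C7 and C8-C9 each drop to a single bond, and C7-C8 rises to a double bond. The product `C[C@:1]1(c2ccco2)[CH2:2][CH:7]=[C:8](C#N)[CH2:9][S:3]1` is a six-membered ring in which C1 keeps the methyl group and the furan ring and C8 keeps the cyano group.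

The saddle point and the minima on both sides were optimised at B3LYP-D3(BJ)/def2-SVP, and every other level here is a single point on those geometries. How high is the barrier at the level of the geometry, what reaction energy stands beside it, and what do the single points give for the same saddle point? The level is B3LYP-D3(BJ)/def2-SVP in the gas phase, the energies are given in electronic energy and a barrier is counted from the separated molecules, unless something else is named. The step carries a 3.7 kcal/mol barrier above the separated molecules, in electronic energy at B3LYP-D3(BJ)/def2-SVP in the gas phase. Between its two sides stands a reaction energy of -33.7 kcal/mol between the separate, relaxed molecules of the two sides, in electronic energy at B3LYP-D3(BJ)/def2-SVP in the gas phase.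

The first single-point level keeps the basis set of the optimisation and takes another functional. For the same step it gives a reaction energy of -43.4 kcal/mol between the separate, relaxed molecules of the two sides, in electronic energy at PBE0-D3(BJ)/def2-SVP//B3LYP-D3(BJ)/def2-SVP in the gas phase. From B3LYP-D3(BJ)/def2-SVP to PBE0-D3(BJ)/def2-SVP//B3LYP-D3(BJ)/def2-SVP the barrier, counted from the separated molecules, falls by 3.0 kcal/mol; both barriers are in electronic energy in the gas phase. The step now carries a 0.7 kcal/mol barrier above the separated molecules, in electronic energy at PBE0-D3(BJ)/def2-SVP//B3LYP-D3(BJ)/def2-SVP in the gas phase. The saddle point also carries a 6.2 kcal/mol barrier above the complex of the two partners, in electronic energy at PBE0-D3(BJ)/def2-SVP//B3LYP-D3(BJ)/def2-SVP in the gas phase. The depth of the complex is no sharp number here: in a double-zeta basis close partners borrow each other's basis functions, and that lowers both the complex and the transition state by a few kcal/mol against the separated molecules. The remaining level keeps that functional and takes another basis set. The step there carries a 2.7 kcal/mol barrier above the separated molecules, in electronic energy at PBE0-D3(BJ)/def2-TZVP//B3LYP-D3(BJ)/def2-SVP in the gas phase. Between the two sides stands a reaction energy of -39.1 kcal/mol between the separate, relaxed molecules of the two sides, in electronic energy at PBE0-D3(BJ)/def2-TZVP//B3LYP-D3(BJ)/def2-SVP in the gas phase. Outside that comparison, ωB97M-V/def2-TZVP, which benchmarks usually find more accurate, gives this step a barrier of 10.7 kcal/mol above the separated molecules and a reaction energy of -38.1 kcal/mol on the same geometries.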